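`CC(C)O[C:9](=[O:2])[CH:1]=[C:10]=[O:6].CO[C:8]#[CH:7]>>CO[c:8]1[o:2][c:9](OC(C)C)[cH:1][c:10](=[O:6])[cH:7]1`

`CC(C)O[C:9](=[O:2])[CH:1]=[C:10]=[O:6].C[C:8]#[CH:7]>>CC(C)O[c:9]1[o:2][c:8](C)[cH:7][c:10](=[O:6])[cH:1]1`

Each of the two reactions drawn here, read from left to right, is a [4+2] cycloaddition of an alpha-oxoketene with an alkyne to a 4H-pyran-4-one.

The single change between the two structures is the group on C8 of the alkyne: the methoxy member carries a methoxy group there, the methyl member a methyl group. The alkyne of the methoxy member is methoxyacetylene, that of the methyl member propyne, and in each C7 is the terminal carbon, bearing hydrogen. Both members share one alpha-oxoketene, an isopropyl ester in which C9 holds the carbonyl oxygen O2 and the isopropoxy group and is joined to C1, the hydrogen-bearing end of the ketene chain of C1, C10 and O6. Two bonds form in each member, O2-C8 and C10-C7, and none breaks. As drawn, C9-C1 rises to a double bond, O2-C9 and C1-C10 each drop to a single bond, and C8-C7 drops to a double bond. C8 gains a bond, so the changed group sits directly on a reacting atom. Each product is a six-membered ring with one ring oxygen. Its ring runs O2, C8, C7, C10, C1, C9, with the carbonyl oxygen O6 on C10, the isopropoxy group on C9, and the methoxy or methyl group on C8.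

The barriers are given in electronic energy, in the gas phase; which barrier is the lower is said only for gaps over 1.0 kcal/mol; for either member a barrier is the height above the separated molecules; the energies at both levels rest on the geometries optimised at B3LYP-D3(BJ)/def2-SVP.

The methoxy member comes to a barrier of 4.3 kcal/mol at B3LYP-D3(BJ)/def2-SVP, the methyl member to one of 14.8 kcal/mol; the methoxy member's is the lower by 10.5 kcal/mol.

For the methoxy member the barrier at ωB97M-V/def2-TZVP is 11.3 kcal/mol, for the methyl member it is 22.6 kcal/mol; the gap is 11.3 kcal/mol, and the lower barrier is the methoxy member's.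

Going from B3LYP-D3(BJ)/def2-SVP to ωB97M-V/def2-TZVP, the barrier of the methoxy member moves by +7.0 kcal/mol, that of the methyl member by +7.8 kcal/mol; the gap, the methyl member's barrier less the methoxy member's, goes from +10.5 kcal/mol to +11.3 kcal/mol: a move of 0.8 kcal/mol.

Across 299 counted pairs of 216 reactions in this class, 7.6 kcal/mol is the median size of a barrier's move and 0.5 kcal/mol that of a gap's; eight of ten gaps move by 0.9 kcal/mol or less; counted over the 196 pairs whose gap is called at B3LYP-D3(BJ)/def2-SVP: the same order at ωB97M-V/def2-TZVP in 168, the other order in none, too close to call in 28; this pair is among those counted.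

Where a further pair of the class comes in, the gap at B3LYP-D3(BJ)/def2-SVP stands for the gap at ωB97M-V/def2-TZVP, give or take 0.9 kcal/mol in eight cases of ten; a single barrier is another matter: its median move, 7.6 kcal/mol, is at least twice the gap's, 0.5 kcal/mol; how true either level is lies outside these numbers.

The gap of this pair moves by 0.8 kcal/mol, which lies within the 0.9 kcal/mol that covers eight cases of ten; and the order stands: the lower barrier is the methoxy member's at B3LYP-D3(BJ)/def2-SVP and at ωB97M-V/def2-TZVP.

How often such an estimate holds was counted on some computed cases of the class; for further cases it may hold less often.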